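In `COC(OC)[CH2:7][OH:4].C/[CH:9]=[N:3]/C>>COC(OC)[CH:7]=[O:4].C[CH2:9][NH:3]C`, H7-C9 and H4-N3 have to be made, and H7-C7 and O4-H4 have to be broken.

As drawn, from left to right, this step is an uncatalysed transfer of two hydrogens from an alcohol to an imine.

What is the alcohol on the left? It is `COC([CH2:7][OH:4])OC`. C7 carries two hydrogens, H7 among them, and the hydroxyl oxygen O4, which bears H4. The other neighbour of C7 is a carbon with one hydrogen and two methoxy groups.

What is its partner? It is the imine `C/[CH:9]=[N:3]/C`. C9 carries a methyl group and one hydrogen, N3 carries a methyl group, and the two are joined by a double bond.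

What stands on the right? The first product is the aldehyde `COC([CH:7]=[O:4])OC`, in which C7 carries one hydrogen and C7-O4 rises to a double bond. The second is the secondary amine `C[CH2:9][NH:3]C`, in which C9-N3 drops to a single bond. C9 is now a methylene group between a methyl group and N3, and N3 carries a methyl group and a hydrogen.

Where do the two hydrogens start and end? H7 and H4 start on the neighbouring atoms C7 and O4 and end on the neighbouring atoms C9 and N3.

Reaction energies are differences between the separate, relaxed molecules of the two sides; one set of geometries, optimised at B3LYP-D3(BJ)/def2-SVP, serves both levels; all energies are electronic energies in the gas phase.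

The reaction energy of this step is 4.0 kcal/mol at M06-2X/def2-TZVP, 2.4 kcal/mol at ωB97M-V/def2-TZVP: a shift of -1.6 kcal/mol.

Over 168 counted steps of this class, shifts run from -1.6 kcal/mol to -0.9 kcal/mol in eight cases of ten, with a median of -1.2 kcal/mol; this step, one of those counted, lies at the lower end of that span.

With a further step of this class in hand, take 1.2 kcal/mol off its reaction energy at M06-2X/def2-TZVP to estimate the one at ωB97M-V/def2-TZVP; 0.4 kcal/mol is the margin, that span's farthest reach from its median; that margin is on the change of level alone.

This step by the rule: 4.0 kcal/mol less 1.2 kcal/mol comes to 2.8 kcal/mol; at ωB97M-V/def2-TZVP the calculation gives 2.4 kcal/mol, 0.4 kcal/mol away, inside the margin.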